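I start from the drawn reaction, `O=[C:5]=[C:1](F)F.CC[C:8]#[C:2]C1CCC1>>CC[C:8]1=[C:2](C2CCC2)[C:5](=O)[C:1]1(F)F`. Two bonds have to form: C1-C8 and C5-C2. No bond has to break outright. C1-C5 drops to a single bond. C2-C8 goes from a triple bond to a double bond. The new ring in the product has four atoms. I read off the substituents. C1 carries two fluorines, C5 carries the oxygen, C8 carries an ethyl group, and C2 carries the cyclobutyl ring.

Now I make one change. The cyclobutyl group goes, and a 3-furyl group takes its place on C2, giving `CC[C:8]#[C:2]c1ccoc1`. Everything else stays. The change sits directly on a reacting atom: C2 gains a bond in C5-C2.

What does this swap do to the barrier? Which of the two new bonds has come further at each transition state? Where does each step end?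

I need an energy now. The setting, unless another is named: electronic energy, ωB97M-V/def2-TZVP//B3LYP-D3(BJ)/def2-SVP, the gas phase, with a barrier measured from the complex of the two partners. In the calculation, from the cyclobutyl member to the 3-furyl member the barrier in electronic energy above the complex of the two partners at ωB97M-V/def2-TZVP//B3LYP-D3(BJ)/def2-SVP in the gas phase goes up by 2.6 kcal/mol, from 5.6 kcal/mol to 8.2 kcal/mol. I hold on to those two barriers and go to the transition states.

Bond orders are Wiberg bond orders in the IAO basis and charges are IAO charges, at B3LYP-D3(BJ)/def2-SVP. The changed group stands on C2. The bond to ask about next is C5-C2, and then C1-C8. I take the cyclobutyl member now. At the transition state of the cyclobutyl member, C1-C8 is less advanced than C5-C2. Next I take the 3-furyl member, with the same two bonds in view. C5-C2 is further along than C1-C8 at the transition state of the 3-furyl member.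

Where on the path does each saddle point stand? The transition state is early in both members.

Then the finer measures. How much of their change have the forming bonds made? What charge sits on C1, C5, C2 and C8? How evenly do the bonds change? The two members are about the same in the mean share of their change in bond order that the two forming bonds have made, the charge on C1, the charge on C5, the charge on C2, the charge on C8 and the synchronicity, all at the transition state.

I move on to the end of the path. Where does each step land? As computed, the reaction energy in electronic energy between the minima at the two ends of the path at ωB97M-V/def2-TZVP//B3LYP-D3(BJ)/def2-SVP in the gas phase for the cyclobutyl member, -70.9 kcal/mol, is higher than that for the 3-furyl member, -72.4 kcal/mol.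

One check remains, the barriers on the level of the geometry optimisation. Here the calculation shows a 4.3 kcal/mol barrier in electronic energy above the complex of the two partners at B3LYP-D3(BJ)/def2-SVP in the gas phase for the cyclobutyl member. And it shows a 6.8 kcal/mol barrier in electronic energy above the complex of the two partners at B3LYP-D3(BJ)/def2-SVP in the gas phase for the 3-furyl member.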